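Cyano member: `N#C[C:9]#[N+:2][CH-:4][C:3]1=[C:7]([CH3:10])CCC1>>N#C/[CH:9]=[N:2]/[CH:4]=[C:3]1/CCC[C:7]1=[CH2:10]`

Propyl member: `CCC[C:9]#[N+:2][CH-:4][C:3]1=[C:7]([CH3:10])CCC1>>CCC/[CH:9]=[N:2]/[CH:4]=[C:3]1/CCC[C:7]1=[CH2:10]`

The two reactions drawn here belong to one class: read from left to right, each is a [1,6] shift of hydrogen from a methyl group, cis to the dipole on the far carbon of the vinyl group, to the nitrile carbon of a C-vinyl nitrile ylide, giving a 2-azatriene.

The single change between the two structures: the group on C9 is a cyano group in the cyano member and a propyl group in the propyl member. Now the shared frame, atom by atom. C9 is the nitrile carbon of the ylide, triple-bonded to N2, which carries the formal plus charge. N2 is bonded to C4, which bears one hydrogen and the formal minus charge. C4 is bonded to C3, and C3 is double-bonded to C7. C3 and C7 both belong to a five-membered carbon ring, and C7 carries the methyl carbon C10, which holds H10. In both members, H10-C9 forms and H10-C10 breaks. C10-C7 rises to a double bond, C3-C4 rises to a double bond, C9-N2 drops to a double bond, and C7-C3 drops to a single bond. Note for later: the changed group stands directly on C9, an atom that gains a bond. Each product keeps the five-membered ring, with C10 as a methylene end on C7, and carries a chain through C4 and N2 to C9, which bears the former H10 and the member's own group.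

At 1.0 kcal/mol or less a gap counts as too close to call; the barriers are given in electronic energy, all of them at B3LYP-D3(BJ)/def2-SVP; both media use one set of geometries, optimised in the gas phase; the two barriers have the same kind of zero: the reactant at its lowest located minimum. In the gas phase one finds a barrier of 16.6 kcal/mol for the cyano member and of 14.1 kcal/mol for the propyl member: the two lie 2.5 kcal/mol apart, and the propyl member has the lower barrier. In a conductor-like polarizable continuum model of acetonitrile the calculation gives 17.8 kcal/mol for the cyano member and 15.2 kcal/mol for the propyl member: the two lie 2.6 kcal/mol apart, and the propyl member has the lower barrier. The cyano member's barrier moves by +1.2 kcal/mol from the gas phase to the conductor-like model of acetonitrile, the propyl member's by +1.1 kcal/mol; the propyl member's barrier less the cyano member's makes a gap of -2.5 kcal/mol before the change and of -2.6 kcal/mol after, a move of 0.1 kcal/mol. Over 123 counted pairs, made of 113 reactions of this class, the sizes of the moves have these medians: 1.1 kcal/mol for a barrier, 0.2 kcal/mol for a gap; for eight of ten gaps the move is 0.6 kcal/mol or less; of the 40 pairs whose gap is called in the gas phase, the order in the conductor-like model of acetonitrile is the same in 33, the reverse in none and too close to call in 7; this pair is among those counted. If a further pair of this class is in question, the estimate of the gap in the conductor-like model of acetonitrile is the gap in the gas phase, to within 0.6 kcal/mol in eight cases of ten; a barrier by itself moves by 1.1 kcal/mol in the median, at least twice as far as a gap (0.2 kcal/mol); the 0.6 kcal/mol comes from the spread of the gaps' moves and says nothing of the error of the continuum model. This pair's gap moves by 0.1 kcal/mol, within the allowance of 0.6 kcal/mol; and the order stands: the lower barrier is the propyl member's in the gas phase and in the conductor-like model of acetonitrile.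

How often such an estimate holds was counted on some computed cases of the class; for further cases it may hold less often.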